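A: In `C[C:6]1(C)[CH:2]=[C:3](c2cccnc2)[CH:9]=[CH:5][S:1]1>>C[C:6](C)=[CH:2]/[C:3](c1cccnc1)=[CH:9]\[CH:5]=[S:1]` one bond has to break, S1-C6, and no bond between separate atoms has to be made.

B: And the other ring bonds?

A: Reading along the drawn chain, S1-C5 rises to a double bond. C6-C2 rises to a double bond as well, and so does C3-C9. C2-C3 drops to a single bond, and C9-C5 drops to a single bond.

B: Where do the substituents end up?

A: The two methyl groups stay on C6 and the pyridine ring stays on C3.

A: As drawn, from left to right, this step is a six-electron ring opening of a 2H-thiopyran, in which the bond from sulfur to the saturated ring carbon breaks, to an open-chain thiocarbonyl compound with a cis middle double bond.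

B: At which level was the geometry found?

A: The saddle point and the minima on both sides were optimised at B3LYP-D3(BJ)/def2-SVP, and each other level here is a single point on those geometries. That leaves three questions. How high is the barrier at the geometry's own level? What do the other levels give for this saddle point? How far do the numbers differ from level to level?

B: Which energies are we reading?

A: Read every energy as electronic energy at B3LYP-D3(BJ)/def2-SVP in the gas phase unless the sentence names something else, and every barrier as measured from the reactant at its lowest located minimum.

B: So how high is the barrier at the geometry's own level?

A: The calculation finds a barrier of 21.4 kcal/mol at B3LYP-D3(BJ)/def2-SVP in the gas phase, in electronic energy, above the reactant at its lowest located minimum.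

B: And the next level by name, on the same basis set?

A: For this saddle point it gives a barrier of 25.6 kcal/mol at PBE0-D3(BJ)/def2-SVP//B3LYP-D3(BJ)/def2-SVP in the gas phase, in electronic energy, above the reactant at its lowest located minimum.

B: And the remaining level, with its own basis set?

A: There the ring opening carries a barrier of 28.6 kcal/mol at ωB97X-D/def2-TZVP//B3LYP-D3(BJ)/def2-SVP in the gas phase, in electronic energy, above the reactant at its lowest located minimum.

B: Now the reaction energies. What separates the open chain from the ring?

A: Opening the ring comes with a 13.0 kcal/mol reaction energy at B3LYP-D3(BJ)/def2-SVP in the gas phase, in electronic energy, between the reactant and the product, each at its lowest located minimum. The next level has a 17.7 kcal/mol reaction energy at PBE0-D3(BJ)/def2-SVP//B3LYP-D3(BJ)/def2-SVP in the gas phase, in electronic energy, between the reactant and the product, each at its lowest located minimum. The remaining level has a 15.3 kcal/mol reaction energy at ωB97X-D/def2-TZVP//B3LYP-D3(BJ)/def2-SVP in the gas phase, in electronic energy, between the reactant and the product, each at its lowest located minimum.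

B: How far do the barriers stand from the geometry's own level, taking the levels in the same order?

A: From B3LYP-D3(BJ)/def2-SVP to PBE0-D3(BJ)/def2-SVP//B3LYP-D3(BJ)/def2-SVP the barrier, counted from the reactant at its lowest located minimum, rises by 4.2 kcal/mol; both barriers are in electronic energy in the gas phase.

B: And for the remaining level?

A: From B3LYP-D3(BJ)/def2-SVP to ωB97X-D/def2-TZVP//B3LYP-D3(BJ)/def2-SVP the barrier, counted from the reactant at its lowest located minimum, rises by 7.2 kcal/mol; both barriers are in electronic energy in the gas phase.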